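I start with the ring of atoms in which the bonds change, and I write the step out to find it: `C[C:3](=[CH2:9])[C:2](Cl)=[CH2:6].FC(F)[CH:1]=[O:4]>>C[C:3]1=[C:2](Cl)[CH2:6][C@H:1](C(F)F)[O:4][CH2:9]1`. The step drawn here, read from left to right, is a hetero-Diels-Alder reaction of a diene with a heterodienophile. The diene is `[CH2:9]=[C:3](C)[C:2](=[CH2:6])Cl` and the heterodienophile is `[O:4]=[CH:1]C(F)F`. I walk round the reacting atoms at the saddle point: C6, C1, O4, C9, C3, C2, and back to C6. That makes a ring of six atoms. The saddle point has the exo shape.

Now I read the bonds off the drawing. Two bonds form. C6-C1 forms. C9-O4 forms. C1-O4 drops to a single bond. C3-C9 drops to a single bond. C6-C2 drops to a single bond. C2-C3 rises to a double bond. The chlorine stays on C2, the methyl group on C3 and the difluoromethyl group on C1. The product is a six-membered ring holding one oxygen atom, with its double bond between C2 and C3.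

That settles the structures. Three things are open. How high is the barrier? What is the reaction energy? How far do those two numbers differ from level to level? I take them in turn.

The saddle point and the minima on both sides were optimised at B3LYP-D3(BJ)/def2-SVP. Every other level I use is a single point on those geometries. I fix the convention now: energies are given in electronic energy at B3LYP-D3(BJ)/def2-SVP in the gas phase and a barrier is counted from the separated molecules, unless something else is named. The calculation finds an 11.3 kcal/mol barrier at B3LYP-D3(BJ)/def2-SVP in the gas phase, in electronic energy, above the separated molecules. For the step as a whole it has a -37.2 kcal/mol reaction energy at B3LYP-D3(BJ)/def2-SVP in the gas phase, in electronic energy, between the separate, relaxed molecules of the two sides.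

Now the basis set. I hold the density functional and swap the basis set. What does the step look like there? It has a 10.7 kcal/mol barrier at B3LYP-D3(BJ)/6-31G(d)//B3LYP-D3(BJ)/def2-SVP in the gas phase, in electronic energy, above the separated molecules. Beside that stands a -37.0 kcal/mol reaction energy at B3LYP-D3(BJ)/6-31G(d)//B3LYP-D3(BJ)/def2-SVP in the gas phase, in electronic energy, between the separate, relaxed molecules of the two sides. Going from B3LYP-D3(BJ)/def2-SVP to B3LYP-D3(BJ)/6-31G(d)//B3LYP-D3(BJ)/def2-SVP, in electronic energy in the gas phase, moves the barrier, counted from the separated molecules, by 0.6 kcal/mol: the two values count as about the same.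

Next I change the density functional and keep the basis set of the geometry's own level. What is the barrier here? The step carries a 15.4 kcal/mol barrier at ωB97X-D/def2-SVP//B3LYP-D3(BJ)/def2-SVP in the gas phase, in electronic energy, above the separated molecules. Its energy balance is a -42.6 kcal/mol reaction energy at ωB97X-D/def2-SVP//B3LYP-D3(BJ)/def2-SVP in the gas phase, in electronic energy, between the separate, relaxed molecules of the two sides. Going from B3LYP-D3(BJ)/def2-SVP to ωB97X-D/def2-SVP//B3LYP-D3(BJ)/def2-SVP, in electronic energy in the gas phase, raises the barrier, counted from the separated molecules, by 4.1 kcal/mol.

One level remains, and it changes both the density functional and the basis set. What does it give for the two numbers? The step carries a 16.6 kcal/mol barrier at M06-2X/6-311+G(d,p)//B3LYP-D3(BJ)/def2-SVP in the gas phase, in electronic energy, above the separated molecules. Its energy balance is a -38.1 kcal/mol reaction energy at M06-2X/6-311+G(d,p)//B3LYP-D3(BJ)/def2-SVP in the gas phase, in electronic energy, between the separate, relaxed molecules of the two sides. Going from B3LYP-D3(BJ)/def2-SVP to M06-2X/6-311+G(d,p)//B3LYP-D3(BJ)/def2-SVP, in electronic energy in the gas phase, raises the barrier, counted from the separated molecules, by 5.3 kcal/mol.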